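Student: In `CC(OC(c1c2CCCCc2sc1/N=C1\S[C@@H]([CH2:7])C(=O)N1c1ccccc1)=O)C.[CH2:9]=[CH:4]C(=O)OC>>O(C(=O)[CH:4][CH2:9][CH2:7][C@H]1C(=O)N(c2ccccc2)/C(=N/c2c(C(=O)OC(C)C)c3c(s2)CCCC3)S1)C`, how far apart are the two reacting carbons at the saddle point, and what is the barrier?

Tutor: Begin with the groups on the reacting atoms, as drawn. In the substrate, C7 is a methylene carbon drawn as a radical centre. It hangs from a carbon of a five-membered ring, and that ring carbon also bears the ring sulfur and the ring carbonyl group. In the methyl acrylate, C9 is the terminal methylene carbon of the alkene. Its neighbour C4 bears one hydrogen and the ester group. C7-C9 forms, and C9-C4 becomes a single bond. In the product, C4 is the radical centre.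

As drawn, the step is an attack of a carbon radical on an alkene with an acceptor group.

Now consider what one would expect from these structures. The forecaster reasoned that a pi bond would be traded for a stronger sigma bond and that a localised radical would become a conjugated one. It concluded that the step should be clearly exothermic, with an early transition state and a long forming bond. The forecaster thought that the sulfur and the carbonyl group should make C7 a little less nucleophilic and should raise the barrier modestly. It also reasoned that the large substrate would bind the acrylate before reaction and that part of this attraction would have to be given up at the transition state.

Now for the geometry. The optimised transition state has C7-C9 at 2.32 Å at the saddle point.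

The guess of 2.30 Å for C7-C9 came out 0.02 Å too short.

The bond between the alkene carbons shows C9-C4 measuring 1.33 Å in the path's first minimum, then C9-C4 at 1.35 Å at the transition state and C9-C4 at 1.48 Å at the path's product end. The new bond comes to C7-C9 at 1.54 Å at the path's end.

Next, the energies. Counting starts at the two partners' complex, with gas-phase electronic energy.

Energies and structures are those of OrbMol v2, a neural network potential.

The climb comes out as a barrier of 4.6 kcal/mol. Just one starting arrangement and conformer of the partners was followed.

As for the height, the blind forecast of 8.0 kcal/mol for the barrier turned out 3.4 kcal/mol too high.

For the step as a whole, the calculation returns a reaction energy of -29.0 kcal/mol, from start to end of the path. The potential approximates ωB97M-V with def2-TZVPD.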